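Student: For `O=[S:7]1CCC1.C[C:3](=[O:9])[O:2][OH:6]>>O=[S:7]1(=[O:6])CCC1.C[C:3]([OH:9])=[O:2]`, how high is the barrier, and what does the transition state look like?

Tutor: On seeing the structures, the forecaster thought that the lone pair on S7 would attack O6. The step drawn here, read from left to right, is an oxidation of a sulfoxide to a sulfone by a peracid. Partner A is `O=[S:7]1CCC1`, which bears S7, and partner B is `C[C:3](=[O:9])[O:2][OH:6]`, which bears O2, C3, H6, O6 and O9. Partner A is a four-membered ring of sulfur and three carbons, with one further oxygen on the sulfur. Partner B has a methyl group on C3. C3 also carries O9 and O2, O2 is joined to O6, and O6 bears H6. As drawn, S7-O6 and H6-O9 form, and O6-H6 and O6-O2 break. Keep these four bonds in view as we go.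

The forecaster reasoned that O6-O2 would break in that same event. It reasoned that H6 would pass from O6 to O9 on the way. For the barrier, the forecaster reasoned that the oxygen already on S7 would withdraw density and would lower the sulfur lone pair in energy. It expected the peracid to be a typical unactivated peroxide donor. The forecaster inferred a figure for the barrier from these two points. For the geometry, the forecaster expected the peroxide cleavage and the oxygen transfer to be advanced at the transition state and the proton transfer to trail. H6 should stay essentially on O6 at that point, with only a contact to O9. The new S7-O6 bond should be short of a full sulfur-oxygen bond but clearly engaged. The forecaster concluded that the transition state would sit in the middle of the coordinate, with the heavy-atom changes in mid-course and the proton transfer early.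

Let us now walk through the calculation in the same order, energies first. Energies are given in electronic energy at ωB97M-V/def2-TZVP//B3LYP-D3(BJ)/def2-SVP in the gas phase, unless something else is named, and a barrier is counted from the separated molecules. The path has a single stage, and its saddle point has a single imaginary frequency of 352i cm-1. Climbing to that saddle point takes a barrier of 18.7 kcal/mol in electronic energy above the separated molecules at ωB97M-V/def2-TZVP//B3LYP-D3(BJ)/def2-SVP in the gas phase. The blind forecast of 19.0 kcal/mol for the barrier in electronic energy above the separated molecules at ωB97M-V/def2-TZVP//B3LYP-D3(BJ)/def2-SVP in the gas phase came out 0.3 kcal/mol too high, which counts as a hit. Over the whole step, the calculation has a reaction energy in electronic energy between the separate, relaxed molecules of the two sides at ωB97M-V/def2-TZVP//B3LYP-D3(BJ)/def2-SVP in the gas phase that comes to -68.9 kcal/mol.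

That settles the height of the climb, and the shape of the saddle point takes a little longer. Start with the orbitals of the two molecules. The gap from the HOMO of partner A to the LUMO of partner B at B3LYP-D3(BJ)/def2-SVP, 5.7 eV, is smaller than the gap from the HOMO of partner B to the LUMO of partner A at B3LYP-D3(BJ)/def2-SVP, 8.1 eV.

Next come the bonds themselves. Take the new sulfur-oxygen contact. The sulfone shows S7-O6 at 1.48 Å at the product end of the path, and the optimised saddle point shows S7-O6 at 2.09 Å at the transition state. The forecast of 1.95 Å for S7-O6 came out 0.14 Å too short, which counts as a hit. Now look at the bond that H6 starts in. The path opens with O6-H6 at 0.99 Å at the reactant end of the path and comes to O6-H6 at 1.01 Å at the transition state. The forecast of 1.02 Å for O6-H6 came out 0.01 Å too long, which counts as a hit. O6-H6 at the transition state, 1.01 Å, is shorter than H6-O9, 1.64 Å. The peroxide link opens with O6-O2 at 1.43 Å at the reactant end of the path and stands at O6-O2 at 1.83 Å at the transition state. As for the motion across the saddle point, of the stretching of the four forming and breaking bonds in the imaginary mode, O6-O2 makes up 51%, and of the stretching of the four forming and breaking bonds in the imaginary mode, S7-O6 makes up 43%.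

One more convention is needed here. Charges are IAO charges and bond orders are Wiberg bond orders in the IAO basis, at B3LYP-D3(BJ)/def2-SVP. The saddle point has S7-O6 with a bond order of 0.36 at the transition state, O6-O2 with a bond order of 0.49 and O6-H6 with a bond order of 0.71. At the transition state, O6-O2 is further along than S7-O6, and along the path O6-O2 changes before O6-H6. Among the heavy atoms, O6-O2 has covered 49% of the way to its product bond order at the transition state, and S7-O6 has covered 32% of the way to its product bond order. Turning to the hydrogen, O6-H6 has covered 8% of the way to its product bond order, and H6-O9 has covered 14% of the way to its product bond order. The four forming and breaking bonds have made 26% of their change in bond order on average. The blind forecast that the transition state would be central does not hold: the transition state is early.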